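`COC(OC)[n:7]1[n:5][n:1][c:2](-c2ccccc2)[n:3]1`

The bonds at stake are C2-N1 and N7-N5, labelled in this reaction: `COC(OC)[n:7]1[n:5][n:1][c:2](-c2ccccc2)[n:3]1>>COC(OC)[N-:7][N+:3]#[C:2]c1ccccc1.[N:5]#[N:1]`. The step drawn here, read from left to right, is a loss of dinitrogen from a 2,5-disubstituted tetrazole to a nitrile imine.

The reactant, `COC(OC)[n:7]1[n:5][n:1][c:2](-c2ccccc2)[n:3]1`, is built on one five-membered ring of four nitrogens and one carbon. Going round it, N7 is bonded to N5, N5 to N1, N1 to C2, C2 to N3, and N3 back to N7. C2 is the one ring carbon, and it carries a phenyl group through a carbon-carbon bond that stays untouched in this step. N7 carries the other substituent, a dimethoxymethyl group: one carbon with a hydrogen and two methoxy groups on it, joined to the ring through a carbon-nitrogen bond that also stays as it is. N1, N3 and N5 carry nothing beyond their ring neighbours, and N3 is the ring atom bonded to both C2 and N7.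

Two ring bonds break: C2-N1 and N7-N5. Cutting both divides the ring into a two-atom piece, N5 and N1, and a three-atom piece, C2, N3 and N7. No bond forms between atoms that were apart in the reactant. The two-atom piece leaves as dinitrogen, `[N:5]#[N:1]`, with N5-N1 drawn as a triple bond. The three-atom piece remains as an open chain, `COC([N-:7][N+:3]#[C:2]c1ccccc1)OC`: C2-N3 is drawn as a triple bond, N3 bears a formal positive charge, and N7 bears a formal negative charge. The ring is gone, and one molecule has become two.

The geometries come from B3LYP-D3(BJ)/def2-SVP; the barriers, electronic energies in the gas phase, count from the reactant at its lowest located minimum. 40.2 kcal/mol at B3LYP-D3(BJ)/def2-SVP, 36.2 kcal/mol at B3LYP-D3(BJ)/def2-TZVP: this step's barrier moves by -4.0 kcal/mol between the two. For that change the class's median is -3.5 kcal/mol over 125 steps computed alike; eight of ten lie between -3.8 kcal/mol and -3.2 kcal/mol; this step lies under the lower end of that span. In eight of ten or more of these steps the class's median, added to the barrier at B3LYP-D3(BJ)/def2-SVP, gave the barrier at B3LYP-D3(BJ)/def2-TZVP to within 0.3 kcal/mol: on a next step of the class computed alike allow for that much. For this step the sum did not come within the allowance: 36.7 kcal/mol, 0.5 kcal/mol from its barrier at B3LYP-D3(BJ)/def2-TZVP.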